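Two molecules are drawn on the left of this reaction, and each has two reacting atoms that can be told apart. The azide `Fc1cccc([N:8]=[N+:2]=[N-:3])c1` carries a fluorophenyl ring on N8, with the fluorine meta to the azide chain. That chain runs from N8 through N2 to the terminal nitrogen N3, which bears no substituent. The alkyne `C[C:5]#[C:9]C(F)(F)F` has a methyl group on C5 and a trifluoromethyl group on C9, and these two carbons share the triple bond. An aryl-bearing nitrogen and a bare nitrogen thus face a methyl-bearing carbon and a trifluoromethyl-bearing carbon, and there are two ways of joining them.

On path 2, drawn as `Fc1cccc([N:8]=[N+:2]=[N-:3])c1.C[C:5]#[C:9]C(F)(F)F>>C[c:5]1[n:3][n:2][n:8](-c2cccc(F)c2)[c:9]1C(F)(F)F`, N8-C9 forms and N3-C5 forms. The product `Cc1nnn(-c2cccc(F)c2)c1C(F)(F)F` is a triazole, a five-membered ring with three adjacent nitrogens, and in it the trifluoromethyl group stands on the carbon beside the aryl-bearing nitrogen. On path 1, drawn as `Fc1cccc([N:8]=[N+:2]=[N-:3])c1.C[C:5]#[C:9]C(F)(F)F>>C[c:5]1[n:8](-c2cccc(F)c2)[n:2][n:3][c:9]1C(F)(F)F`, the partners are exchanged: N8-C5 forms and N3-C9 forms. The product `Cc1c(C(F)(F)F)nnn1-c1cccc(F)c1` is the isomeric triazole, and here the methyl group stands on the carbon beside the aryl-bearing nitrogen.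

The forecaster reasoned that the trifluoromethyl group would polarise the alkyne. It reasoned that N8 should seek C5 and that N3 should seek C9. The forecaster thought that path 2 would reverse this match and would push the trifluoromethyl group toward the aryl ring. It reasoned that the ring would then have to twist, and that the methyl contact on path 1 would be milder. The forecaster judged that both arguments pointed the same way, and it expected that path 1 would have the clearly lower barrier.

Unless something else is named, barriers are counted from the separated molecules and given in electronic energy, in the gas phase, at ωB97M-V/def2-TZVP//B3LYP-D3(BJ)/def2-SVP. On the two barriers, the blind forecast that path 1 would have the lower barrier does not hold: the barrier in electronic energy above the separated molecules at ωB97M-V/def2-TZVP//B3LYP-D3(BJ)/def2-SVP in the gas phase on path 2, 18.8 kcal/mol, and that on path 1, 18.7 kcal/mol, are about the same.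

How far apart do the reacting atoms stand at each saddle point? The optimised structure of path 2 has N8-C9 at 2.20 Å and N3-C5 at 2.12 Å at the transition state of path 2. The bond orders are of Wiberg's kind, in the IAO basis, at B3LYP-D3(BJ)/def2-SVP. In those terms, the two forming bonds have made 23% of their change in bond order on average at the transition state of path 2, and the calculation adds a synchronicity of 0.96 at the transition state of path 2. Taking the two bonds of this path one against the other, at the transition state of path 2, N3-C5 and N8-C9 are about equally far along.

Path 1 receives the same questions. Its optimised structure has N8-C5 at 2.27 Å and N3-C9 at 2.11 Å at the transition state of path 1. Here the two forming bonds have made 22% of their change in bond order on average, and the calculation adds a synchronicity of 0.91 at the transition state of path 1. For the pair on this path, at the transition state of path 1, N3-C9 and N8-C5 are about equally far along.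

With both saddle points described, the barriers can be set directly beside each other: the barrier in electronic energy above the separated molecules at ωB97M-V/def2-TZVP//B3LYP-D3(BJ)/def2-SVP in the gas phase of path 1 and that of path 2 lie 0.1 kcal/mol apart, which counts as about the same. Path 1 and path 2 lie too close to name a winner.

What distinguishes the two transition states? Their place on the path comes up next, and the transition state is early in both paths. The share of bond change allows a direct comparison, and the mean share of their change in bond order that the two forming bonds have made at the transition state of path 2, 23%, and that at the transition state of path 1, 22%, are about the same. Beyond the saddle points lie the two triazoles, and the reaction energy in electronic energy between the separate, relaxed molecules of the two sides at ωB97M-V/def2-TZVP//B3LYP-D3(BJ)/def2-SVP in the gas phase on path 2, -69.9 kcal/mol, is higher than that on path 1, -72.6 kcal/mol. One further pair of barriers stands beside these, and the barrier in electronic energy above the separated molecules at B3LYP-D3(BJ)/def2-SVP in the gas phase on path 2, 12.5 kcal/mol, and that on path 1, 13.4 kcal/mol, are about the same.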